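What sits at the reacting atoms as drawn? The step is `F[C:9]1=[CH:4][CH:2]=[CH:8][C@H:6]1[SiH3:7]>>F[C:9]1=[CH:6][C@H:8]([SiH3:7])[CH:2]=[CH:4]1`. C6 carries the silyl group, whose silicon is Si7, and one hydrogen, and it is the one ring carbon with four single bonds. On one side of C6 stands C9, which carries the fluorine; on the other stands C8, which carries one hydrogen. C2 and C4 carry one hydrogen each.

The step drawn here, read from left to right, is a [1,5]-sigmatropic shift of a silyl group around a cyclopentadiene ring.

How is the reactant built? `F[C:9]1=[CH:4][CH:2]=[CH:8][C@H:6]1[SiH3:7]` has a five-membered ring of carbon atoms, running C9, C4, C2, C8, C6 and back to C9. Its two double bonds are C4-C9 and C8-C2. C2-C4 links them as a single bond, and C6-C9 is a single bond too.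

What changes at silicon? Si7-C6 breaks and Si7-C8 forms. C6 and C8 are ring neighbours, so the silyl group ends up one ring position along from where it began, on the side away from C9.

What changes in the ring? C6-C9 rises to a double bond, and C2-C4 rises to a double bond. C8-C2 drops to a single bond, and C4-C9 drops to a single bond. All five ring atoms stay in place, and every ring link remains a bond between the same two carbons.

What is new in the product? In `F[C:9]1=[CH:6][C@H:8]([SiH3:7])[CH:2]=[CH:4]1` the ring carbon with four single bonds is C8, which bears the silyl group and one hydrogen. C6 keeps its hydrogen and stands between C8 and C9. The fluorine remains on C9, now doubly bonded to C6.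

On geometries from B3LYP-D3(BJ)/def2-SVP throughout: electronic energies in the gas phase, with barriers from the reactant at its lowest located minimum.

From B3LYP-D3(BJ)/def2-SVP to ωB97M-V/def2-TZVP this step's barrier goes from 15.1 kcal/mol to 13.6 kcal/mol: by -1.5 kcal/mol. Of its class 212 steps are computed alike: for them that move has a median of -1.7 kcal/mol, and eight of ten lie between -2.6 kcal/mol and -1.3 kcal/mol: this step lies inside that span. In eight of ten or more of these steps the class's median, added to the barrier at B3LYP-D3(BJ)/def2-SVP, gave the barrier at ωB97M-V/def2-TZVP to within 0.9 kcal/mol: on a next step of the class computed alike allow for that much. On this step itself 15.1 kcal/mol with the median added gives 13.4 kcal/mol, 0.2 kcal/mol from the 13.6 kcal/mol at ωB97M-V/def2-TZVP: within that allowance.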